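`C/[N:4]=[N+:5](\C)[N-:8]C(=O)C(F)(F)F.C[C:7](CC#N)=[CH2:6]`

What happens to this cycloaddition when the group on C7 is a cyanomethyl group in one case and a methoxy group in the other?

Which feature of the transition state goes along with the barrier in this pair? Let us start from the drawing and work toward that. Here is the cyanomethyl reaction: `C/[N:4]=[N+:5](\C)[N-:8]C(=O)C(F)(F)F.C[C:7](CC#N)=[CH2:6]>>C[N:4]1[N:5](C)[N:8](C(=O)C(F)(F)F)[CH2:6][C@:7]1(C)CC#N`. In the methoxy member the partner is `[CH2:6]=[C:7](C)OC`, and the other molecule, `C/[N:4]=[N+:5](\C)[N-:8]C(=O)C(F)(F)F`, stays as it is. Look at the chain of three nitrogens, N4, N5 and N8, and at the double bond C7-C6. Two bonds form, N4-C7 and N8-C6, while N4-N5 and C7-C6 each drop to a single bond. The product holds a ring of five atoms: N4, N5, N8, C6 and C7. The varied group sits directly on C7, an atom that gains a bond. Nothing else differs. Does this swap touch the barrier? Does it touch either new bond? Does it touch the charge on the two carbons?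

The barrier comes next. Unless something else is named, an energy here is an electronic energy at ωB97M-V/def2-TZVP on geometries from B3LYP-D3(BJ)/def2-SVP in the gas phase, and a barrier is counted from the separated molecules. In the calculation, from the methoxy member to the cyanomethyl member the barrier in electronic energy above the separated molecules at ωB97M-V/def2-TZVP//B3LYP-D3(BJ)/def2-SVP in the gas phase goes down by 5.9 kcal/mol, from 16.9 kcal/mol to 11.0 kcal/mol. Beside that stands one further comparison: the barrier in electronic energy above the separated molecules at B3LYP-D3(BJ)/def2-SVP in the gas phase for the methoxy member, 8.1 kcal/mol, is higher than that for the cyanomethyl member, 2.4 kcal/mol.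

Now the transition states, one bond at a time. For what comes now, by bond order is meant the Wiberg bond order in the IAO basis, by charge the IAO charge, at B3LYP-D3(BJ)/def2-SVP. The varied group stands on C7. The bond to ask about next is N4-C7, then N8-C6 at the methylene end. How long is each, and how far has each come? The two members are about the same in the N4-C7 distance, the N8-C6 distance, the charge on N4 and the charge on N8, all at the transition state. Inside the methoxy member, N8-C6 at the transition state of the methoxy member, 2.06 Å, is shorter than N4-C7, 2.15 Å, and N8-C6 and N4-C7 are about equally far along at the transition state of the methoxy member. Inside the cyanomethyl member, N8-C6 at the transition state of the cyanomethyl member, 2.04 Å, is shorter than N4-C7, 2.17 Å, and N8-C6 and N4-C7 are about equally far along at the transition state of the cyanomethyl member.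

Where does each member stand along its path? The transition state of the methoxy member is early, and the transition state of the cyanomethyl member is central. At the end of the step, the reaction energy in electronic energy between the separate, relaxed molecules of the two sides at ωB97M-V/def2-TZVP//B3LYP-D3(BJ)/def2-SVP in the gas phase for the methoxy member, -43.6 kcal/mol, is lower than that for the cyanomethyl member, -42.0 kcal/mol.

Now the charges on the two carbons. On C7, the charge on C7 at the transition state of the methoxy member, 0.22 e, is more positive than that at the transition state of the cyanomethyl member, 0.03 e. On C6, the charge on C6 at the transition state of the methoxy member, -0.30 e, is more negative than that at the transition state of the cyanomethyl member, -0.25 e. Does the charge on C6 go along with the barrier in this pair? In this pair the lower barrier in electronic energy above the separated molecules at ωB97M-V/def2-TZVP//B3LYP-D3(BJ)/def2-SVP in the gas phase goes with the less negative charge on C6 at the transition state.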